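Which bonds have to be made and broken in `C[C:7]#[N+:5][O-:3].N#CC[N:9]=[CH2:1]>>C[C:7]1=[N:5][O:3][CH2:1][N:9]1CC#N`, and what should I allow for in its barrier?

Two bonds have to be made, C7-N9 and O3-C1. As drawn, nothing breaks outright. What gives way is a multiple bond in each molecule: C7-N5 in one and N9-C1 in the other. As drawn, from left to right, this step is a 1,3-dipolar cycloaddition of a nitrile oxide to an imine.

Take the molecules one at a time. The nitrile oxide `C[C:7]#[N+:5][O-:3]` offers a chain of three reacting atoms: C7, N5 and O3. C7 carries a methyl group and is drawn with a triple bond to N5. N5 carries the formal positive charge. O3, joined to N5 by a single bond, carries the formal negative charge. C7 and O3 are the two ends of this chain, and each end receives one of the new bonds.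

The imine `[CH2:1]=[N:9]CC#N` offers two reacting atoms, joined by the double bond N9-C1. C1 is a methylene end, with two hydrogens and its bond to N9. N9 carries a cyanomethyl group, a methylene linking it to a cyano group. No bond of that group changes, and the imine has no formal charge anywhere.

So the pairing runs like this: C7 meets N9, and O3 meets C1. C7-N5 becomes a double bond as drawn, and N9-C1 drops to a single bond. The new ring of `C[C:7]1=[N:5][O:3][CH2:1][N:9]1CC#N` has five members: C7, N5, O3, C1 and N9. C7 bears the methyl group, N9 bears the cyanomethyl group, C1 is a ring methylene between O3 and N9, and both formal charges are gone.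

Barriers from the separated molecules, in electronic energy, in the gas phase, on geometries optimised at B3LYP-D3(BJ)/def2-SVP. This step's barrier is 5.8 kcal/mol at B3LYP-D3(BJ)/def2-SVP and 9.3 kcal/mol at ωB97M-V/def2-TZVP: it moves by +3.5 kcal/mol. Eight of ten of the 57 steps of its class computed alike show a move between +3.4 kcal/mol and +5.4 kcal/mol, with a median of +4.3 kcal/mol: this step lies inside that span. What to allow for on a next step of this class computed alike: 1.1 kcal/mol around the barrier at B3LYP-D3(BJ)/def2-SVP with the class's median added, as in eight of ten or more of these steps. This step's own sum, 10.1 kcal/mol, misses its barrier at ωB97M-V/def2-TZVP by 0.8 kcal/mol: within the allowance; without the median added the miss is 3.5 kcal/mol; this step is one of the 57 steps counted.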